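How far along its path does the saddle point of this step lie, and does the step go with the others of its class?

Let us start with the drawing and read it slowly, atom by atom: `C1C[N+:3]([O-:7])=[CH:4]C1.CN(C)C(=O)[C:1]#[N:5]>>CN(C)C(=O)[C:1]1=[N:5][C@@H:4]2CCC[N:3]2[O:7]1`. Two molecules stand on the left, and the place to begin is what sits on their reacting atoms. In `[O-:7][N+:3]1=[CH:4]CCC1`, C4 carries one hydrogen and a ring methylene, and a double bond joins it to N3. N3 carries a positive formal charge, a ring methylene and O7, and O7 carries a negative formal charge. A chain of three methylene groups links N3 with C4. That makes a five-membered ring in the drawing. In `CN(C)C(=O)[C:1]#[N:5]`, a triple bond joins C1 to N5, and N5 carries nothing else. C1 carries one other group, the dimethylamide group, attached through its carbonyl carbon, and the two methyl groups sit on the amide nitrogen.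

The step drawn here, read from left to right, is a 1,3-dipolar cycloaddition of a nitrone to a nitrile.

Now let us go through the changes one at a time. Two bonds form between the partners. The new bond C4-N5 forms between the ring carbon of the nitrone and the nitrogen of the nitrile. The new bond O7-C1 forms between the nitrone oxygen and the nitrile carbon. C4-N3 drops to a single bond. N5-C1, drawn as a triple bond on the left, stands as a double bond on the right. No bond is drawn as broken: every pair of atoms connected on the left is connected on the right as well.

The product is `CN(C)C(=O)[C:1]1=[N:5][C@@H:4]2CCC[N:3]2[O:7]1`, and it carries no formal charges. In it, N3, C4, N5, C1 and O7 stand in one new ring, and that ring shares C4-N3 with the ring of methylene groups. C4 now carries its hydrogen, a ring methylene, N3 and N5, and it is drawn as a stereocentre. C1 carries the dimethylamide group, and it is bonded to O7 and doubly bonded to N5. At the saddle point the reacting atoms N3, C4, N5, C1 and O7 form a ring of five atoms.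

At B3LYP-D3(BJ)/def2-SVP in the gas phase: electronic energies, counted from the complex of the two partners; a bond's progress is the share made of its change in Wiberg bond order between the path's two ends. 18.9 kcal/mol up to the saddle point, -11.3 kcal/mol from end to end of the path. The saddle point in numbers: C4-N5 1.98 Å (bond order 0.43) and O7-C1 1.88 Å (bond order 0.43). At the saddle point the two forming bonds have come 42% of their way on the mean; its class, 57 steps computed alike, has a median of 40%, with eight of ten from 36% to 42%: this step lies at the upper edge of that span, within a point of its end. Of these steps the half with a reaction energy of -16.6 kcal/mol or under has its saddle points at a median of 39%, the other half at 41%: in this class the bonds have come less far at the saddle points of the more downhill steps; this step is of the less downhill half. Three classes, computed alike and ordered by their median reaction energies, each with that median and, behind it, the median of how far the bonds have come at its saddle points: a 1,3-dipolar cycloaddition of a nitrile ylide to a nitrile, 32 steps: -57.0 kcal/mol, 23%; this step's class, 57 steps: -16.6 kcal/mol, 40%; a Chugaev elimination, 110 steps: +5.0 kcal/mol, 46%. On a next step of this step's class allow for 4 points to either side of the class's median: eight of ten or more of its steps lie within that; less far the more downhill that next step is.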